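`[H]/N=[C-:9]/[N+:5](=[N:4]\C)[C:8](/C)=N/[H]`

A: The bonds, by label. C9-C8 forms and C8-N5 breaks. That is the whole change as drawn, going from `[H]/N=[C-:9]/[N+:5](=[N:4]\C)[C:8](/C)=N/[H]` to `[H]/N=[C:9](\[C:8](C)=N\[H])/[N:5]=[N:4]\C`.

B: Let me read the reactant. C9 carries the formal negative charge and N5 the formal positive one, and the two are directly bonded. N5 also holds C8, the carbon with the methyl group and its own imine nitrogen. N4, with its methyl group, is double-bonded to N5.

A: Yes. So the group on C8 leaves the nitrogen and lands on the neighbouring carbon. C9, N5 and C8 are the reacting atoms, and at the transition state they form a ring of three atoms.

B: In the product both formal charges are gone. C9 now bears C8, its own imine nitrogen and N5. What do we want to learn from the path?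

A: Three things. Where do C8 and its two partners stand at chosen points of the path? Where does the transition state lie? How high is the barrier?

B: Conventions, then, ahead of any number.

A: For the energies, unless something else is named, an energy here is an electronic energy at B3LYP-D3(BJ)/def2-SVP in the gas phase, and a barrier is counted from the minimum at the reactant end of the path. For the bonding, bond orders are Wiberg bond orders in the IAO basis.

B: Start on the reactant side. How long is the C8-N5 contact there, and what separates C8 from C9?

A: The calculation places the atoms like this: 27% into the stretch of the path in which the bonds change, the electronic energy at B3LYP-D3(BJ)/def2-SVP in the gas phase stands at 18.7 kcal/mol above the minimum at the reactant end of the path; C9-C8 is 2.14 Å long (bond order 0.09), C8-N5 is 1.56 Å long (0.80).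

B: Next I look at the top of the profile. Where along the stretch is the saddle point?

A: According to the calculation, the transition state comes at 48% of the stretch of the path in which the bonds change.

B: Does the profile show anything besides that one summit?

A: As the calculation has it, the path has a single stage.

B: Now a point close to the summit. I want the two distances from C8 there, with their bond orders, and the energy.

A: By the calculation, 51% into the stretch of the path in which the bonds change, the electronic energy at B3LYP-D3(BJ)/def2-SVP in the gas phase stands at 29.6 kcal/mol above the minimum at the reactant end of the path; C9-C8 is 1.95 Å long (bond order 0.40), C8-N5 is 1.82 Å long (0.43).

B: Can each bond be given its own midpoint?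

A: It can, one at a time. The calculation finds that C8-N5 is half changed at 48% of the stretch of the path in which the bonds change.

B: And the new carbon-carbon bond?

A: There the calculation finds that C9-C8 is half changed at 56% of that stretch.

B: How does the saddle point rate by the progress of the bonds?

A: The calculation's verdict: judged by how far the bond changes have come, the transition state is central.

B: That leaves the height of the summit itself.

A: On the path's own surface the calculation gives a barrier in electronic energy above the minimum at the reactant end of the path at B3LYP-D3(BJ)/def2-SVP in the gas phase that comes to 29.9 kcal/mol.

B: Is there a second energy on the same geometries?

A: There is, and it gives a barrier in electronic energy above the minimum at the reactant end of the path at ωB97M-V/def2-TZVP//B3LYP-D3(BJ)/def2-SVP in the gas phase that comes to 29.1 kcal/mol.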